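`COC[C:8]#[N+:3][S-:6].[CH2:4]=[O:2]`

Two bonds have to be made, C8-O2 and S6-C4, and the drawing to test is `COC[C:8]#[N+:3][S-:6].[CH2:4]=[O:2]>>COC[C:8]1=[N:3][S:6][CH2:4][O:2]1`. No bond is drawn as breaking outright. Of the bonds already present, C8-N3 is triple on the left and double on the right, and O2-C4 drops to a single bond. Take the partners one at a time. In `COC[C:8]#[N+:3][S-:6]` the chain runs from S6 through N3 to C8, N3 is drawn with a plus, S6 is drawn with a minus, and C8 bears the methoxymethyl group. In `[CH2:4]=[O:2]` the double bond joins C4 and O2. Now pair the ends: S6 goes to C4 and C8 goes to O2, so a ring closes. The drawn product `COC[C:8]1=[N:3][S:6][CH2:4][O:2]1` holds a five-membered ring. Walk round it atom by atom and it runs C8, N3, S6, C4, O2, back to C8.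

The step drawn here, read from left to right, is a 1,3-dipolar cycloaddition of a nitrile sulfide to a carbonyl group. A sceptic wants numbers for that name: an energy and a place on the path. Before any number, the terms need fixing: what follows is electronic energy at B3LYP-D3(BJ)/def2-SVP in the gas phase, with each barrier counted from the complex of the two partners, wherever nothing else is named. Likewise, by bond order is meant the Wiberg bond order in the IAO basis.

How far apart do C8 and O2 stand at the reactant side of the path, and S6 and C4? At 1% of the stretch of the path in which the bonds change, the electronic energy at B3LYP-D3(BJ)/def2-SVP in the gas phase is 1.7 kcal/mol above the complex of the two partners, with C8-O2 at 2.52 Å (bond order 0.04), S6-C4 at 2.83 Å (0.15).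

How high is the barrier that S6 and C8 have to pass? The climb comes out as a barrier of 7.8 kcal/mol in electronic energy above the complex of the two partners at B3LYP-D3(BJ)/def2-SVP in the gas phase. Beside it stands a barrier of 8.5 kcal/mol in electronic energy above the complex of the two partners at ωB97M-V/def2-TZVP//B3LYP-D3(BJ)/def2-SVP in the gas phase.

Where does the transition state lie? The transition state comes at 46% of the stretch of the path in which the bonds change. And how far have the forming bonds come at that point, counted in bond order? At the transition state the two forming bonds stand, on average, at 33% of their change in bond order; under 40% counts as early and over 60% as late, so it is early; the per cent of the stretch measures something else, the place on the way. The path has a single stage.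

What do C8-O2 and S6-C4 look like on the far side of the transition state? At 74% of the stretch of the path in which the bonds change, the electronic energy at B3LYP-D3(BJ)/def2-SVP in the gas phase is 2.6 kcal/mol below the complex of the two partners, with C8-O2 at 1.65 Å (bond order 0.71), S6-C4 at 2.28 Å (0.73). Take care: the point at 74% of that stretch is not the path's end: its energy stands 25.0 kcal/mol above the minimum at the product end of the path. The calculation gives a -27.6 kcal/mol reaction energy in electronic energy between the minima at the two ends of the path at B3LYP-D3(BJ)/def2-SVP in the gas phase. This step's reaction energy is better taken from ωB97M-V/def2-TZVP, which on the same geometries gives -36.5 kcal/mol.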